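`C[C:6](C)=[S+:9][O-:5].CC(C)[C:3]#[C:8]C`

Start with C6-C8 and O5-C3, and ask of each what the drawing does with it: `C[C:6](C)=[S+:9][O-:5].CC(C)[C:3]#[C:8]C>>CC(C)[C:3]1=[C:8](C)[C:6](C)(C)[S:9][O:5]1`. As drawn, from left to right, this step is a 1,3-dipolar cycloaddition of a sulfine (a thiocarbonyl oxide) to an alkyne. Both bonds are absent on the left and present on the right: they are the two new bonds of the step. What are you looking at on the left? One molecule is the sulfine: C6 carries two methyl groups and a double bond to S9, and S9, with a formal positive charge, is joined to O5, with a formal negative charge. The other is the alkyne, with C3 and C8 as its two triple-bonded carbons; C3 bears an isopropyl group and C8 a methyl group. And on the right? One molecule, a five-membered ring running C3, C8, C6, S9, O5 and back to C3. Is any bond gone altogether? No bond breaks outright, but C6-S9 drops to a single bond, and C8-C3, triple on the left, is a double bond on the right. On the right C6 has four single bonds, two to its methyl groups, one to C8 and one to S9, and the formal charges on S9 and O5 are gone. Each reaction energy is taken between the separate, relaxed molecules of the two sides; one set of geometries, optimised at B3LYP-D3(BJ)/def2-SVP, serves both levels; all energies are electronic energies in the gas phase. This step's reaction energy reads -57.0 kcal/mol at B3LYP-D3(BJ)/def2-SVP and -46.5 kcal/mol at ωB97M-V/def2-TZVP, a shift of +10.5 kcal/mol. For this class (679 counted steps), shifts run from +9.0 kcal/mol to +13.7 kcal/mol in eight cases of ten, with a median of +11.6 kcal/mol; among those counted, this step lies inside that span. On a further step of the class, add 11.6 kcal/mol to its reaction energy at B3LYP-D3(BJ)/def2-SVP to estimate the one at ωB97M-V/def2-TZVP, with a margin of 2.6 kcal/mol, as far as that span reaches from the median; what the margin covers is the shift's spread among the counted steps, not the error of either level. For this step the rule yields -57.0 kcal/mol plus 11.6 kcal/mol, that is -45.4 kcal/mol; the value computed at ωB97M-V/def2-TZVP is -46.5 kcal/mol; the difference, 1.1 kcal/mol, is inside the margin.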